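How high is the barrier when one ring of this molecule swings past the other? Begin with the drawing, and keep it in front of you: `c1ccc(-n2n[cH:6][c:3](-[c:8]3[c:2]4[cH:4]cccc4nc[cH:7]3)[c:1]2[CH3:10])cc1`. Coordinates and energies rest on OrbMol v2, which is a neural network potential. Read it from the left. A phenyl group sits on a ring nitrogen of a pyrazole, and that nitrogen is bonded to C1, while the second ring nitrogen is bonded to C6. Between C1 and C6 lies C3, and from C3 a single bond runs to C8 of a quinoline. No bond forms or breaks here, and start and end are drawn alike. What happens here is the passage of two linked aromatic rings through one plane. Which atoms guard the axis C3-C8? Of the four atoms beside the axis, C6 bears a hydrogen, C1 bears a methyl group, C7 bears a hydrogen and C2 belongs to a fused ring. Now find the hydrogens named after their labelled carbons: H10 on the methyl group, H7 on C7, H6 on C6, and H4 on the ring atom bonded to C2. Which atoms have to pass each other? Going through the plane brings C1 past C7 and C6 past C2. A second flat form, C1 beside C2, was left out. The drawing leaves the shape open, so how far does the molecule turn? In the starting form the angle between the two ring planes is about 50°, at the top of the barrier 2°, in the final form about 55°. The torsion C1-C3-C8-C2 measures -176° at the top of the barrier. What happens to the axis itself? At the top of the barrier C3-C8 reads 1.48 Å; it is 1.47 Å in the starting form and 1.47 Å in the final form. And how tight do the two edges become? On the edge where C1 faces C7, the closest contact at the top of the barrier is H10···H7 at 2.02 Å. On the edge where C6 faces C2, the closest contact at the top of the barrier is H6···H4 at 1.73 Å. The potential mimics ωB97M-V in def2-TZVPD. Now you can return to the opening question and read the energies. Gas-phase electronic energy is meant, counted from the starting form. The climb from there is an 8.7 kcal/mol barrier. The path began from one initial conformer. Where does the step end? The step ends 1.1 kcal/mol above its start, and from there you face a return barrier of 7.6 kcal/mol.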